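`c1ccc(/[N:2]=[CH:1]/[C:9]2=[C:4]([CH3:3])CCC2)cc1>>c1ccc([NH:2]/[CH:1]=[C:9]2/CCC[C:4]2=[CH2:3])cc1`

`Fc1ccccc1/[N:2]=[CH:1]/[C:9]1=[C:4]([CH3:3])CCC1>>Fc1ccccc1[NH:2]/[CH:1]=[C:9]1/CCC[C:4]1=[CH2:3]`

The two reactions drawn here belong to one class: read from left to right, each is a [1,5] sigmatropic shift of hydrogen from a methyl group, cis to the imine carbon and facing the lone pair of nitrogen, to the nitrogen of a 1-azadiene, giving a dienamine.

The phenyl member and the 2-fluorophenyl member differ in the group on N2: the phenyl member has an unsubstituted phenyl ring there, and the 2-fluorophenyl member has a fluorine in place of one ring hydrogen. The rest of the drawing is shared. Each starting molecule is built on a five-membered carbon ring with one double bond. That ring double bond is C4-C9. C4 bears the methyl group, whose carbon is C3, and C9 bears the imine carbon C1, which is double-bonded to N2.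

In both reactions, H3 moves from the methyl carbon to the imine nitrogen: H3-C3 breaks and H3-N2 forms. Along the chain between them, C3-C4 rises to a double bond, C4-C9 drops to a single bond, C9-C1 rises to a double bond, and C1-N2 drops to a single bond.

The aryl ring is attached directly to N2, an atom that forms a bond in the reaction. The fluorine is further off: its ring carbon is next to the ring carbon bonded to N2, and neither the fluorine nor that carbon gains or loses a bond.

In each product, N2 carries the former H3, the aryl ring and C1. C1 is double-bonded to the ring atom C9, and C4 carries a methylene end, C3. The 2-fluorophenyl member's product keeps its fluorine on the aryl ring.

The kind of energy and the level stay the same throughout: electronic energy, at B3LYP-D3(BJ)/def2-SVP; the geometries come from the gas phase for both media; a barrier means, for both members, the height above the reactant at its lowest located minimum; two barriers that lie 1.0 kcal/mol or less apart count as too close to call.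

The barriers in the gas phase are 28.8 kcal/mol for the phenyl member and 28.1 kcal/mol for the 2-fluorophenyl member; with 0.7 kcal/mol between the two, the barriers are too close to call.

The phenyl member's barrier stands at 30.3 kcal/mol and the 2-fluorophenyl member's at 28.9 kcal/mol in a conductor-like polarizable continuum model of acetonitrile; the gap is 1.4 kcal/mol, and the lower barrier is the 2-fluorophenyl member's.

Going from the gas phase to the conductor-like model of acetonitrile, the barrier of the phenyl member moves by +1.5 kcal/mol, that of the 2-fluorophenyl member by +0.8 kcal/mol; the 2-fluorophenyl member's barrier less the phenyl member's makes a gap of -0.7 kcal/mol before the change and of -1.4 kcal/mol after, a move of 0.7 kcal/mol.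

With 163 pairs of 135 reactions of this class counted, a barrier's move has a median size of 0.5 kcal/mol, a gap's move one of 0.4 kcal/mol, and eight of ten gaps move by no more than 1.0 kcal/mol; where the gap is called in the gas phase, in 91 pairs, the order holds in the conductor-like model of acetonitrile in 85, turns in none and is too close to call in 6; this pair is one of those counted.

When a further pair of the class is taken up, the gap in the gas phase carries over to the conductor-like model of acetonitrile as it is, within 1.0 kcal/mol in eight cases of ten; a single barrier moves further, though by less than twice as much: 0.5 kcal/mol in the median against 0.4 kcal/mol; what is counted is what the change of medium does to a pair's gap, not the error of the continuum model.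

This pair's gap moves by 0.7 kcal/mol, within the allowance of 1.0 kcal/mol; too close to call in the gas phase, the pair's order is called in the conductor-like model of acetonitrile: the 2-fluorophenyl member has the lower barrier.

How often such an estimate holds was counted on some computed cases of the class; for further cases it may hold less often.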